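Look at what is drawn: `C[Si](C)(C)[CH:8]=[N+:1]=[N-:4].C[C:2]#[C:7]c1ncco1>>C[Si](C)(C)[C@@H:8]1[N:1]=[N:4][C:7](c2ncco2)=[C:2]1C`. On one side you have a diazo compound, on the other an alkyne. C8, the carbon end of the diazo unit, carries a hydrogen and a trimethylsilyl group. Across the triple bond, C2 carries a methyl group and C7 carries an oxazole ring. Which bonds must form? C8-C2 and N4-C7, and these two close a five-membered ring of C8, N1, N4, C7 and C2. Now make the one change: the diazo partner becomes `CN(C)C(=O)[CH:8]=[N+:1]=[N-:4]`, with a dimethylcarbamoyl group in place of the trimethylsilyl group. The alkyne stays as it was. The changed group sits directly on C8, an atom that gains a bond.

What would you predict from the structures alone? The forecaster reasoned that the diazo compound would attack the alkyne through its terminal carbon. It reasoned that more electron density at C8 should speed the reaction. The forecaster expected the dimethylcarbamoyl group to draw density away from C8. It expected that group to stabilise the reactant through conjugation that would be lost at the transition state. The forecaster thought the trimethylsilyl group would donate density to C8 and offer no such conjugation. The forecaster concluded that the trimethylsilyl member would have the lower barrier, and it guessed a size for the gap.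

Here are the ground rules: the level is ωB97M-V/def2-TZVP//B3LYP-D3(BJ)/def2-SVP in the gas phase, the energies are given in electronic energy and a barrier is counted from the complex of the two partners, unless something else is named. On the order of the two members, the blind forecast that the trimethylsilyl member would have the lower barrier holds: the barrier in electronic energy above the complex of the two partners at ωB97M-V/def2-TZVP//B3LYP-D3(BJ)/def2-SVP in the gas phase for the dimethylcarbamoyl member, 26.7 kcal/mol, is higher than that for the trimethylsilyl member, 24.3 kcal/mol. How wide is the gap? The barrier in electronic energy above the complex of the two partners at ωB97M-V/def2-TZVP//B3LYP-D3(BJ)/def2-SVP in the gas phase of the dimethylcarbamoyl member lies 2.4 kcal/mol above that of the trimethylsilyl member. Now its size: the blind forecast of 4.0 kcal/mol for the gap by which the trimethylsilyl member would lie below the other, both barriers taken in electronic energy above the complex of the two partners at ωB97M-V/def2-TZVP//B3LYP-D3(BJ)/def2-SVP in the gas phase, came out 1.6 kcal/mol too large, which counts as a hit.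

Take each member's transition state in turn, one bond at a time. The bond to ask about is C8-C2, at the very atom that carries the changed group, and then N4-C7 at the other end of the diazo unit. Bond orders are Wiberg bond orders in the IAO basis, at B3LYP-D3(BJ)/def2-SVP. How far has each forming bond come in the two members, and how evenly do they change? The two members are about the same in the mean share of their change in bond order that the two forming bonds have made, the share of its change in bond order that C8-C2 has made, the share of its change in bond order that N4-C7 has made and the synchronicity, all at the transition state. Where do the saddle points stand on the path? The transition state is early in both members.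

And where does the step end? You arrive at the ring, `CC1=C(c2ncco2)N=N[C@H]1[Si](C)(C)C` for the trimethylsilyl member. The reaction energy in electronic energy between the minima at the two ends of the path at ωB97M-V/def2-TZVP//B3LYP-D3(BJ)/def2-SVP in the gas phase for the dimethylcarbamoyl member, -45.0 kcal/mol, is higher than that for the trimethylsilyl member, -53.3 kcal/mol.

One question remains: how far does the effect hang on the level? Take the barriers at the level of the geometries and compare them for yourself. The trimethylsilyl member has a barrier for the trimethylsilyl member of 23.0 kcal/mol in electronic energy above the complex of the two partners at B3LYP-D3(BJ)/def2-SVP in the gas phase. The dimethylcarbamoyl member has a barrier for the dimethylcarbamoyl member of 26.0 kcal/mol in electronic energy above the complex of the two partners at B3LYP-D3(BJ)/def2-SVP in the gas phase.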